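The bonds to make and break can be read off the drawn reaction, `C[CH:8]=[CH2:2].O[CH2:1][CH:5](O)[OH:3]>>O[CH:5]=[O:3].C[CH:8]([CH3:2])[CH2:1]O`: H3-C2 and C1-C8 have to be made, while O3-H3 and C5-C1 have to be broken. The steps of its class are taken from two public data sets and computed anew: those in which the same pattern of bonds between the same elements forms, breaks and changes in order.

One molecule is propene, `C[CH:8]=[CH2:2]`. C8 carries the methyl group and one hydrogen, and C2 is the methylene end, with two hydrogens; the two carbons are joined by the C8-C2 double bond. The other molecule, `O[CH2:1][CH:5](O)[OH:3]`, is a two-carbon chain with three hydroxyl groups. C5 carries two of them and one hydrogen of its own, and O3 with its hydrogen H3 is one of those two hydroxyl groups. C1, bonded to C5, is a methylene carbon that carries the remaining hydroxyl group.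

In this step the hydrogen H3 passes from O3 to C2, and C1 is cut from C5 and bonded to C8. C5-O3 rises to a double bond, and C8-C2 drops to a single bond. At the saddle point the reacting atoms form a ring of six atoms, running C1, C5, O3, H3, C2, C8 and back to C1. The products are formic acid, `[O:3]=[CH:5]O`, where C5 now bears a double bond to O3 beside its hydrogen and its untouched hydroxyl group, and a branched alcohol, `C[CH:8]([CH3:2])[CH2:1]O`, where C8 has gained the new bond to C1 and C2 has become a methyl group through the new bond to the former H3.

Geometries from B3LYP-D3(BJ)/def2-SVP; on them electronic energies in the gas phase, barriers from the separated molecules. -6.7 kcal/mol: by so much this step's barrier moves from B3LYP/def2-SVP, 76.8 kcal/mol, to B3LYP-D3(BJ)/def2-SVP, 70.1 kcal/mol. For that change the class's median is -6.6 kcal/mol over 68 steps computed alike; eight of ten lie between -8.1 kcal/mol and -5.6 kcal/mol; this step lies inside that span. The barrier at B3LYP/def2-SVP with the class's median added came within 1.5 kcal/mol of the barrier at B3LYP-D3(BJ)/def2-SVP in eight of ten or more of these steps: allow for as much on a next step of the class. This step's own sum, 70.2 kcal/mol, misses its barrier at B3LYP-D3(BJ)/def2-SVP by 0.1 kcal/mol: within the allowance; taken as it is, the barrier at B3LYP/def2-SVP misses that at B3LYP-D3(BJ)/def2-SVP by 6.7 kcal/mol; this step is one of the 68 steps counted. This step's barrier is better taken from ωB97M-V/def2-TZVP, which on the same geometries gives 83.8 kcal/mol.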